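`CC(C)/[CH:8]=[S+:5]/[O-:1].CS(=O)(=O)[C:4](C)=[CH2:7]`

An isopropyl group and one hydrogen sit on C8, and a methyl group and a methylsulfonyl group sit on C4, in the reaction as drawn: `CC(C)/[CH:8]=[S+:5]/[O-:1].CS(=O)(=O)[C:4](C)=[CH2:7]>>CC(C)[C@H:8]1[S:5][O:1][CH2:7][C@:4]1(C)S(C)(=O)=O`. As drawn, from left to right, this step is a 1,3-dipolar cycloaddition of a sulfine (a thiocarbonyl oxide) to an alkene. The sulfine `CC(C)/[CH:8]=[S+:5]/[O-:1]` is an open chain of three atoms, C8, S5 and O1. A double bond joins C8 to S5, S5 carries a formal positive charge and O1 a formal negative charge. S5 and O1 bear no substituent, and the isopropyl group is the one carbon group on this chain. The alkene `[CH2:7]=[C:4](C)S(C)(=O)=O` holds its double bond between C4 and C7. C7 is a methylene end with two hydrogens and no other group. C4 carries no hydrogen: its two substituents are the methyl group and the sulfur of the sulfonyl group, which in turn bears two oxygens and a methyl group of its own. That sulfur is a different atom from S5, and none of the bonds that change touches it. Two bonds form, C8-C4 and O1-C7: the carbon end of the sulfine joins the substituted alkene carbon, and its oxygen end joins the methylene carbon. C8-S5 drops to a single bond, and C4-C7 drops to a single bond. The transition state is exo, with the reacting atoms C8, S5, O1, C7 and C4 in a ring of five atoms. The product `CC(C)[C@H:8]1[S:5][O:1][CH2:7][C@:4]1(C)S(C)(=O)=O` is a saturated five-membered ring with no formal charges, in which C8 and C4 are stereocentres as drawn. Barriers from the complex of the two partners, in electronic energy, in the gas phase, on geometries optimised at B3LYP-D3(BJ)/def2-SVP. The two molecules first bind to a complex that lies 14.3 kcal/mol below them at B3LYP-D3(BJ)/def2-SVP; from the separated molecules the saddle point stands at 1.1 kcal/mol: the barriers here count from the complex, where the climb starts. The depth of the complex is no sharp number here: in a double-zeta basis close partners borrow each other's basis functions, and that lowers both the complex and the transition state by a few kcal/mol against the separated molecules. This step's barrier reads 15.4 kcal/mol at B3LYP-D3(BJ)/def2-SVP and 23.4 kcal/mol at ωB97M-V/def2-TZVP, a move by +8.0 kcal/mol. The 450 steps of its class computed alike show +8.0 kcal/mol in the median for that change, eight of ten between +7.0 kcal/mol and +8.9 kcal/mol: this step lies inside that span. In eight of ten or more of these steps the class's median, added to the barrier at B3LYP-D3(BJ)/def2-SVP, gave the barrier at ωB97M-V/def2-TZVP to within 1.0 kcal/mol: on a next step of the class computed alike allow for that much. For this step too the sum came within the allowance: 23.4 kcal/mol, 0.0 kcal/mol from its barrier at ωB97M-V/def2-TZVP; taken as it is, the barrier at B3LYP-D3(BJ)/def2-SVP misses that at ωB97M-V/def2-TZVP by 8.0 kcal/mol; this step is itself among the 450 steps counted.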